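What barrier, which lengths of the two forming bonds and what kind of transition state belong to the step `COC(=O)[N:8]=[N+:2]=[N-:7].O=[N+]([O-])[CH:6]=[CH2:9]>>COC(=O)[N:8]1[N:2]=[N:7][C@H:6]([N+](=O)[O-])[CH2:9]1`?

The forecaster reasoned that the ester group on N8 would drain electron density from the azide, and that the nitro group on C6 would do the same for the alkene. It reasoned that neither reactant would be a good donor, so orbital overlap should be weak and the barrier should be somewhat raised. The forecaster judged the methylene carbon C9 to be the electrophilic end of the alkene. Bonding there should let the nitro group hold the charge gathering at C6. N8-C9 should therefore be the shorter of the two forming bonds at the transition state, and N7-C6 should be the longer one. The gap between them was expected to stay moderate, because the azide would have no strong push from N7 and the ester group would not make N8 more nucleophilic. The forecaster pictured a bent azide with both new bonds still long, and it judged the transition state to be central.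

Now the structures as drawn. As drawn, from left to right, this step is a 1,3-dipolar cycloaddition of an azide to an alkene. Partner A is `COC(=O)[N:8]=[N+:2]=[N-:7]`, which bears N2, N7 and N8, and partner B is `[CH2:9]=[CH:6][N+](=O)[O-]`, which bears C6 and C9. In partner A the chain of three nitrogens runs from N8, which carries the ester group, through N2 to the terminal N7. In partner B the double bond joins C6, which carries the nitro group, to the methylene carbon C9. Two bonds form, N8-C9 and N7-C6. C9-C6 and N2-N8 each drop to a single bond. The product holds a five-membered ring.

The path runs in one stage. The saddle point carries a single imaginary frequency of 379i cm-1. N8-C9 makes up 43% of the stretching of the two forming bonds in the imaginary mode, and N7-C6 makes up 57% of the stretching of the two forming bonds in the imaginary mode.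

Turn to the bond at the methylene carbon: the optimised structure has N8-C9 measuring 2.03 Å at the transition state. The forecast of 2.10 Å for N8-C9 came out 0.07 Å too long, which counts as a hit. At the other end of the azide, the saddle point has N7-C6 measuring 2.25 Å. The forecast of 2.35 Å for N7-C6 came out 0.10 Å too long, which counts as a hit. For scale, the product has N8-C9 measuring 1.47 Å at the product end of the path and N7-C6 measuring 1.48 Å.

For the progress of the bonds, bond orders are Wiberg bond orders in the IAO basis and charges are IAO charges, at B3LYP-D3(BJ)/def2-SVP. The saddle point shows N8-C9 with a bond order of 0.38 at the transition state and N7-C6 with a bond order of 0.30. The bonds of the old framework stand at C9-C6 with a bond order of 1.51 and N2-N7 with a bond order of 2.20. In terms of progress, N8-C9 has made 40% of its change in bond order, and N7-C6 has made 31% of its change in bond order. On average the two forming bonds stand at 35% of their change in bond order. The calculation assigns a synchronicity of 0.87 at the transition state. The blind forecast that the transition state would be central does not hold: this is an early transition state.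

As for the charge on each partner, partner A has given up 0.03 e of charge at the transition state, and partner B has taken up 0.03 e of charge at the transition state.

What remains is the energy. Unless something else is named, an energy here is an electronic energy at ωB97M-V/def2-TZVP on geometries from B3LYP-D3(BJ)/def2-SVP in the gas phase and a barrier is counted from the complex of the two partners. The frontier orbitals of the separate partners come next: the calculation places the HOMO of partner A at -8.1 eV at B3LYP-D3(BJ)/def2-SVP and the LUMO of partner B at -2.7 eV at B3LYP-D3(BJ)/def2-SVP. The gap from the HOMO of partner A to the LUMO of partner B at B3LYP-D3(BJ)/def2-SVP, 5.4 eV, is smaller than the gap from the HOMO of partner B to the LUMO of partner A at B3LYP-D3(BJ)/def2-SVP, 6.7 eV.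

Reaching the saddle point costs 20.2 kcal/mol of electronic energy to distort partner A into its transition-state shape at B3LYP-D3(BJ)/def2-SVP in the gas phase. Partner B needs 6.6 kcal/mol of electronic energy to distort partner B into its transition-state shape at B3LYP-D3(BJ)/def2-SVP in the gas phase. Against these costs stands an electronic interaction energy of -15.2 kcal/mol between the two distorted partners at the transition state at B3LYP-D3(BJ)/def2-SVP in the gas phase. The step as a whole comes to a -22.5 kcal/mol reaction energy in electronic energy between the minima at the two ends of the path at ωB97M-V/def2-TZVP//B3LYP-D3(BJ)/def2-SVP in the gas phase.

The height of the saddle point comes last. The barrier in electronic energy above the complex of the two partners in the gas phase, always with the saddle point and the minima on both sides as optimised at B3LYP-D3(BJ)/def2-SVP, comes to 18.4 kcal/mol at B3LYP-D3(BJ)/def2-SVP, 21.1 kcal/mol at M06-2X/6-31G(d), 18.7 kcal/mol at PBE0-D3(BJ)/def2-TZVP, 21.8 kcal/mol at ωB97X-D/6-311+G(d,p) and 22.7 kcal/mol at ωB97M-V/def2-TZVP. The blind forecast of 19.5 kcal/mol for the barrier in electronic energy above the complex of the two partners at ωB97M-V/def2-TZVP//B3LYP-D3(BJ)/def2-SVP in the gas phase came out 3.2 kcal/mol too low.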